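`[cH:8]1[cH:10][n:9][n:11][cH:3][n:5]1.CC(=O)N(C)[C:4](C)=[CH2:6]>>CC(=O)N(C)[C@:4]1(C)[C@H:10]2[CH:8]=[N:5][C@H:3]([N:11]=[N:9]2)[CH2:6]1`

`[cH:8]1[cH:10][n:9][n:11][cH:3][n:5]1.C[C:4](C)=[CH2:6]>>C[C:4]1(C)[C@H:10]2[CH:8]=[N:5][C@H:3]([N:11]=[N:9]2)[CH2:6]1`

Taken from left to right as drawn, each of the two reactions is a Diels-Alder reaction of an azine with an alkene or allene.

One swap separates the two: C4 of the alkene carries an acetyl(methyl)amino group in the acetyl(methyl)amino member, and a methyl group in that place in the methyl member. The nitrogen of the acetyl(methyl)amino group is bonded straight to C4, and C4 is an atom whose bonds change, so the varied group sits right on a reacting atom, on both sides of the arrow.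

Left-hand side, both members: two separate molecules. One is the azine, a six-membered ring of C3, N5, C8, C10, N9 and N11. The other is the alkene with its C4-C6 double bond, C6 being the methylene end. Right-hand side: one molecule. Two bonds form, C10-C4 and C3-C6. C4-C6 drops to a single bond. Inside the old ring, C10-N9, N11-C3, C8-C10 and C3-N5 drop to single bonds, while N9-N11 and C8-N5 rise to double bonds. No connection between atoms is gone outright. C10 and C3 are now bridgeheads of a bicyclic cage, linked by three two-atom bridges: C8-N5, N9-N11 and C4-C6. On the right-hand side the varied group stands on the bridge carbon next to bridgehead C10.

Structures are not part of the comparison: reactants and products are those of B3LYP-D3(BJ)/def2-SVP, and so are the harmonic frequencies; two reaction energies within 1.0 kcal/mol of each other are too close to call; otherwise the more negative one is named as the lower; what is compared throughout is the reaction energy at B3LYP-D3(BJ)/def2-SVP in the gas phase; for both members the reaction energy is taken between the separate, relaxed molecules of the two sides, right-hand side less left-hand side; the conditions behind a free energy are an ideal gas at 1 atm for each molecule, and 298.15 K; where two molecules become one, the free motion of two is traded for vibration in one, and the entropy so lost puts the reaction energy in free energy above the electronic one.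

In electronic energy the acetyl(methyl)amino member shows a reaction energy of -11.0 kcal/mol, the methyl member one of -13.7 kcal/mol; the two differ by 2.7 kcal/mol, with the methyl member the lower.

In free energy, 9.2 kcal/mol is computed as the reaction energy of the acetyl(methyl)amino member, 4.4 kcal/mol as that of the methyl member; the difference comes to 4.8 kcal/mol, and the lower value belongs to the methyl member.

Run the methyl member's reaction forwards and the acetyl(methyl)amino member's backwards, on paper: the energy of that exchange is the methyl member's reaction energy less the acetyl(methyl)amino member's.

On going from electronic energy to free energy the reaction energy of the acetyl(methyl)amino member shifts by +20.2 kcal/mol, the one of the methyl member by +18.1 kcal/mol; the difference between the two changes by 2.1 kcal/mol, from -2.7 kcal/mol to -4.8 kcal/mol.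

For this class the count runs over 319 pairs, which draw on 277 reactions: by size, reaction energies shift by 18.9 kcal/mol in the median and differences change by 0.6 kcal/mol; eight in ten differences change by no more than 1.1 kcal/mol; a lower member can be named in electronic energy in 233 pairs: in free energy the same member is lower in 213, the other in none, and the call is too close in 20; the pairs counted for the class include this pair.

If a pair is a new one of this class, the difference in electronic energy serves as the estimate in free energy, to within 1.1 kcal/mol eight times out of ten; of the 233 ranked pairs the ranking survives in 213; a difference changes by 0.6 kcal/mol in the median, a reaction energy on its own shifts by 18.9 kcal/mol: at least twice as much; the counts compare one setting with the other and give no verdict on the harmonic treatment.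

In this pair the difference changes by 2.1 kcal/mol, outside the rule's 1.1 kcal/mol; the ranking is the same both times: the methyl member lies lower in electronic energy and in free energy.

How often such an estimate holds was counted on some computed cases of the class; for further cases it may hold less often.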